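Start with what hangs on the reacting carbons. On one side stands the diene `[CH2:8]=[CH:3][C:5](=[CH2:9])C1CC1`, a chain of four carbons running C9, C5, C3, C8, with a cyclopropyl group on C5. C9 and C8 are bare methylene ends, and C3 carries one hydrogen. So C9 sits right next to the carbon that bears the cyclopropyl group, and C8 sits at the other end of the chain, with C3 between it and C5. On the other side stands the alkene `N#C/[CH:7]=[CH:1]/Cl`, two carbons with one substituent each: C7 bears a cyano group and C1 bears a chlorine, and each keeps one hydrogen. The cyano group and the chlorine are drawn trans across the double bond.

Now the two molecules join. The new bond C8-C1 forms between one methylene end and the carbon that bears the chlorine, and the new bond C9-C7 forms between the other methylene end and the carbon that bears the cyano group. Inside the diene, C3-C5 rises to a double bond, and C8-C3 and C5-C9 each drop to a single bond. In the alkene, C1-C7 drops to a single bond. The path taken here is the endo one, and its reacting atoms form a ring of six atoms.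

The product is `N#C[C@H:7]1[CH2:9][C:5](C2CC2)=[CH:3][CH2:8][C@@H:1]1Cl`, a cyclohexene whose ring runs C7, C9, C5, C3, C8, C1 and back to C7. The cyclopropyl group stays whole on C5, now a carbon of the ring's one double bond. The cyano group ends up on C7 and the chlorine on C1, two neighbouring ring carbons, both drawn with a defined configuration. C9 is the methylene between the cyano-bearing carbon and the cyclopropyl-bearing carbon, and C8 is the methylene between the chlorine-bearing carbon and C3.

A card of this reaction's class is counted over 49 reactions that we have computed ourselves, each with a path that joins its two ends; each is, as drawn, a Diels-Alder reaction; all of them are computed here along the path that puts the dienophile's carbonyl, cyano or nitro group endo (under the diene, towards its two inner carbons) and places the carbon that bears it 1,3 to the diene's substituted carbon on the new ring, and pair a 2-substituted open-chain diene with an (E)-1,2-disubstituted alkene. A barrier counts from the separated molecules; all energies are electronic, at ωB97M-V/def2-TZVP//B3LYP-D3(BJ)/def2-SVP in the gas phase. Eight of ten barriers of the card lie between 15.5 kcal/mol and 25.4 kcal/mol; the median is 19.3 kcal/mol. Tried on its own members, each left out in turn, the median of the others misses the calculated barrier by 3.1 kcal/mol on the mean; 37% of these estimates lie within two kcal/mol. For this reaction the estimate, the median of the other members, is 19.3 kcal/mol. Its calculated barrier is 19.1 kcal/mol. Among the card's barriers this one lies inside the span that holds eight of ten. At 0.2 kcal/mol too high, the estimate's miss is smaller than the card's mean error of 3.1 kcal/mol. At the saddle point, for C8-C1 eight of ten of the card's reactions have 2.07 Å to 2.22 Å, the card estimates 2.15 Å, and the calculation gives 2.22 Å; for C9-C7 eight of ten of the card's reactions have 2.24 Å to 2.47 Å, the card estimates 2.33 Å, and the calculation gives 2.29 Å. The saddle point is early, judged by how far the bond changes have come.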